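`C/[C:9](=[N:6]\C1CC1)[N-:7][N+:8]#[C:3]c1ccc(Br)cc1`

A para-bromophenyl group sits on C3 and a cyclopropyl group on N6 in the step `C/[C:9](=[N:6]\C1CC1)[N-:7][N+:8]#[C:3]c1ccc(Br)cc1>>C[c:9]1[n:6](C2CC2)[c:3](-c2ccc(Br)cc2)[n:8][n:7]1`. As drawn, from left to right, this step is a ring closure of an N-imidoyl nitrile imine to a 4H-1,2,4-triazole. C3 has two neighbours as drawn: a carbon of the para-bromophenyl ring, and N8, to which it is tied by a triple bond. N8 bears a formal positive charge, and its other neighbour, N7, bears a formal negative charge. N7 is bonded to C9, a carbon that carries a methyl group and a double bond to N6. N6 has two neighbours as well: C9 and the cyclopropyl carbon that holds the three-membered ring to it. Read along the chain, the atoms run C3, N8, N7, C9, N6, and the two ends of this five-atom chain are the atoms that meet. The one bond that forms is C3-N6. C9-N6 drops to a single bond, N7-C9 rises to a double bond, and C3-N8 drops to a double bond. New in the product `C[c:9]1[n:7][n:8][c:3](-c2ccc(Br)cc2)[n:6]1C1CC1` is the five-membered ring closed by C3-N6: N6 now bears three substituents, namely C3, C9 and the cyclopropyl group, and N7 and N8 stand as neutral ring nitrogens. Counted from the reactant at its lowest located minimum: electronic energies, gas phase, geometries from B3LYP-D3(BJ)/def2-SVP throughout. This step's barrier reads 5.0 kcal/mol at B3LYP-D3(BJ)/def2-SVP and 4.3 kcal/mol at ωB97M-V/def2-TZVP, a move by -0.7 kcal/mol. The 65 steps of its class computed alike show -1.1 kcal/mol in the median for that change, eight of ten between -1.8 kcal/mol and -0.8 kcal/mol: this step lies over the upper end of that span. Take what B3LYP-D3(BJ)/def2-SVP gives for the barrier of a next step computed alike, add the class's median, and the result estimates the ωB97M-V/def2-TZVP barrier within an allowance of 0.7 kcal/mol: eight of ten or more of the counted steps lay inside. With no median added, this step's two barriers, 5.0 kcal/mol and 4.3 kcal/mol, are 0.7 kcal/mol apart; the sum with the median is 3.9 kcal/mol, 0.4 kcal/mol the distance left: within the allowance; that allowance is the span's longer side from the median: a step can lie beyond the end nearer the median and within the allowance. None of the 65 steps counted is this step.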